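`COC(=O)c1ccc([C@:4]2(C(F)(F)F)[CH2:5][C:2](=O)[O:1]2)cc1`

I start with the four-membered ring and what hangs on it. C4 carries a trifluoromethyl group and an aryl ring. That aryl ring has a methyl ester group opposite the point of attachment. C4 is also bonded to O1 and to C5. C5 is a methylene carbon with two hydrogens and no other group. C2 sits next to C5. It is the carbonyl carbon of the lactone, and it closes the ring through O1. I have the connectivity. Now the step as drawn: `COC(=O)c1ccc([C@:4]2(C(F)(F)F)[CH2:5][C:2](=O)[O:1]2)cc1>>COC(=O)c1ccc([C:4](C(F)(F)F)=[O:1])cc1.O=[C:2]=[CH2:5]`. The step drawn here, read from left to right, is a [2+2] cycloreversion of a beta-lactone to a ketene and a carbonyl compound.

I do the bookkeeping from the drawing. C5-C4 breaks. O1-C2 breaks. C4-O1 rises to a double bond, and that gives the ketone. C5-C2 rises to a double bond, and that gives the ketene. No new link appears between atoms that were apart. The ring splits into two pairs of atoms: C4 with O1, and C5 with C2. The trifluoromethyl group and the ester group stay untouched in the drawing. I commit to that and move on.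

Next comes the forecast made from these structures alone. One would expect the two breaking bonds to move unevenly. The forecaster reasoned that C4 would become a cationic centre stabilized by oxygen and conjugated with the aryl ring if C5-C4 stretched ahead. It reasoned that C5 would then be carbanion-like and stabilized by the lactone carbonyl. The forecaster thought that breaking O1-C2 ahead of C5-C4 would put charge on the acyl carbon with no comparable stabilization. So C5-C4 was expected to lengthen ahead of O1-C2. The opening should still finish in one motion with no intermediate along the way. The forecaster argued that the trifluoromethyl group and the ester would work against positive charge at C4 and raise the barrier. The forecaster assumed that the reaction would be endothermic. It reasoned that the transition state would already show C5-C4 partly lost and the new bonding at C4 and C2 partly developed. The forecaster concluded that the transition state would be central. It also guessed a height for the barrier.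

Now I walk the path. I fix the conventions here. Unless something else is named, an energy here is an electronic energy at B3LYP-D3(BJ)/def2-SVP in the gas phase, and a barrier is counted from the minimum at the reactant end of the path. Bond orders are Wiberg bond orders in the IAO basis.

I want the two breaking ring bonds at one point of the path. What do they look like partway along? 51% into the stretch of the path in which the bonds change, the electronic energy at B3LYP-D3(BJ)/def2-SVP in the gas phase stands at 50.9 kcal/mol above the minimum at the reactant end of the path; C5-C4 is 2.11 Å long (bond order 0.51), O1-C2 is 1.74 Å long (0.54).

Do the two bonds change together or one after the other? I take each in turn. C5-C4 reaches half of its change at 52% of the stretch of the path in which the bonds change. O1-C2 reaches half of its change at 53% of that stretch.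

Where is the top of the climb? The transition state lies at 60% of that stretch. The climb comes out as a barrier in electronic energy above the minimum at the reactant end of the path at B3LYP-D3(BJ)/def2-SVP in the gas phase that comes to 53.1 kcal/mol. Beside it stands a barrier in electronic energy above the minimum at the reactant end of the path at ωB97M-V/def2-TZVP//B3LYP-D3(BJ)/def2-SVP in the gas phase that comes to 58.5 kcal/mol. On the height, the blind forecast of 45.0 kcal/mol for the barrier in electronic energy above the minimum at the reactant end of the path at B3LYP-D3(BJ)/def2-SVP in the gas phase lies 8.1 kcal/mol under the calculated value. For the position of the saddle point, the blind forecast that the transition state would be central does not hold: judged by how far the bond changes have come, the transition state is late.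

What about the two ring bonds at the saddle point itself? At the transition state, C5-C4 and O1-C2 are about equally far along. As to the sequence of the changes, the blind forecast that C5-C4 would change before O1-C2 along the path stays open: the calculation does not settle it.

How many stages does the path have? The forecast that the path would run in one stage holds: the path runs in one stage.

Past the transition state I check the same two ring bonds once more. 96% into the stretch of the path in which the bonds change, the electronic energy at B3LYP-D3(BJ)/def2-SVP in the gas phase stands at 39.5 kcal/mol above the minimum at the reactant end of the path; C5-C4 is 2.51 Å long (bond order 0.07), O1-C2 is 2.29 Å long (0.06). The point at 96% of that stretch is not the path's end: its energy stands 14.1 kcal/mol above the minimum at the product end of the path. The step has a reaction energy in electronic energy between the minima at the two ends of the path at B3LYP-D3(BJ)/def2-SVP in the gas phase that comes to 25.4 kcal/mol.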